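`C[C:9]1=[C:1](c2cccc(F)c2)[C@@H:8]2CC[C@H:5]1[C:7]2=[O:6]`

The two reactions differ at one position: the group on C1 is a 3-fluorophenyl ring in one member and a cyclobutyl ring in the other, and everything else in the molecule stays as it is. The two reactants are `C[C:9]1=[C:1](c2cccc(F)c2)[C@@H:8]2CC[C@H:5]1[C:7]2=[O:6]` and `C[C:9]1=[C:1](C2CCC2)[C@H:8]2CC[C@@H:5]1[C:7]2=[O:6]`. Each is a six-membered ring of carbon atoms that holds one double bond and carries a one-carbon carbonyl bridge across two of its atoms. The methyl group sits on C9, the other end of the double bond that carries the varied group on C1. The reaction as drawn for the 3-fluorophenyl member is `C[C:9]1=[C:1](c2cccc(F)c2)[C@@H:8]2CC[C@H:5]1[C:7]2=[O:6]>>C[C:9]1=[CH:5]CC[CH:8]=[C:1]1c1cccc(F)c1.[C-:7]#[O+:6]`. C8-C7 and C5-C7 break, and C7 departs with O6 as carbon monoxide. In the same step, C8-C1 rises to a double bond, C9-C5 rises to a double bond, C7-O6 rises to a triple bond, and C1-C9 drops to a single bond.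

The varied group therefore sits on no atom that loses a bond to the bridge. C1 is bonded directly to C8, one of the two atoms that let C7 go, and it reaches C5 only by way of C9. Three questions arise from this position. What does the exchange of groups do to the barrier? Do the bond at C8, beside the varied group, and the bond at C5, at the other end of the bridge, break evenly? Where does the step end?

Here the level is ωB97M-V/def2-TZVP//B3LYP-D3(BJ)/def2-SVP in the gas phase, energies are told in electronic energy and a barrier is measured from the reactant at its lowest located minimum, save where something else is named. In the calculation, from the 3-fluorophenyl member to the cyclobutyl member the barrier in electronic energy above the reactant at its lowest located minimum at ωB97M-V/def2-TZVP//B3LYP-D3(BJ)/def2-SVP in the gas phase goes up by 1.1 kcal/mol, from 39.3 kcal/mol to 40.4 kcal/mol.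

The saddle points come next, and with them the progress of each breaking bond. By bond order is meant the Wiberg bond order in the IAO basis, by charge the IAO charge, at B3LYP-D3(BJ)/def2-SVP. On the position of the saddle point along the path, the transition state is central in both members. C8-C7 is the bond to ask about at the atom beside the varied group, and C5-C7 is its partner across the bridge. For the cyclobutyl ring, at the transition state of the cyclobutyl member, C5-C7 and C8-C7 are about equally far along. Set side by side, the two members are about the same in the mean share of their change in bond order that the two breaking bonds have made, the charge on C8, the charge on C5, the charge on C7 and the synchronicity, all at the transition state.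

Both reactions end in carbon monoxide and a six-membered ring with two double bonds, and the energy of that end point answers the remaining question. The reaction energy in electronic energy between the separate, relaxed molecules of the two sides at ωB97M-V/def2-TZVP//B3LYP-D3(BJ)/def2-SVP in the gas phase for the 3-fluorophenyl member, 10.1 kcal/mol, and that for the cyclobutyl member, 9.8 kcal/mol, are about the same. The pair has a second set of barriers as well: the barrier in electronic energy above the reactant at its lowest located minimum at B3LYP-D3(BJ)/def2-SVP in the gas phase for the 3-fluorophenyl member, 36.5 kcal/mol, and that for the cyclobutyl member, 36.7 kcal/mol, are about the same.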